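`CC(C)(c1ccco1)[C:3]#[CH:1].C1CO[BH:7]O1`

Which bonds have to be made and broken between C1, C3, B7 and H7? Read them off the reaction with me: `CC(C)(c1ccco1)[C:3]#[CH:1].C1CO[BH:7]O1>>CC(C)(c1ccco1)/[CH:3]=[CH:1]/[B:7]1OCCO1`. The step drawn here, read from left to right, is a hydroboration of an alkyne by a free monomeric borane, boron and hydrogen adding to one side over four centres. What is the molecule on the left? It is a terminal alkyne: C1 and C3 share the triple bond, C1 carries one hydrogen, and C3 carries a quaternary carbon. What hangs on that quaternary carbon? Two methyl groups and a furan ring, attached through the ring carbon next to the ring oxygen. And the partner? B7 stands in a five-membered ring with two oxygens and two methylene carbons; each oxygen is bonded to B7, and the methylene carbons are bonded to each other. Outside that ring, B7 carries H7. Now take the changes one by one. The B7-H7 bond breaks. H7 ends up on C3, the alkyne carbon with the quaternary substituent, where C3-H7 is a new bond. B7 ends up on C1, the alkyne carbon with the hydrogen, where C1-B7 is a new bond. What is new in the product? C1 and C3 are now joined by a double bond, C1 bears B7 and its own hydrogen, and C3 bears the former H7 and the quaternary carbon, with B7 and the quaternary carbon drawn on opposite sides of that double bond. On geometries from B3LYP-D3(BJ)/def2-SVP throughout: electronic energies in the gas phase, with barriers from the separated molecules. From B3LYP/def2-SVP to B3LYP-D3(BJ)/def2-SVP this step's barrier goes from 35.3 kcal/mol to 28.7 kcal/mol: by -6.6 kcal/mol. In its class 126 steps are computed alike, median move -6.3 kcal/mol; the middle eight tenths reach from -8.4 kcal/mol to -5.3 kcal/mol: this step lies inside that span. For a next step of this class computed alike, add the class's median to its barrier at B3LYP/def2-SVP and allow 2.1 kcal/mol either way for the barrier at B3LYP-D3(BJ)/def2-SVP: for eight of ten or more of the counted steps the allowance was enough. Left as they are, this step's two barriers are 6.6 kcal/mol apart; after the median is added the sum, 29.0 kcal/mol, stands 0.3 kcal/mol away, within the allowance. The 126 steps counted include this step.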